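Two bonds have to be made in the step `C[C:7]#[N+:5][O-:2].COB(OC)[C:6]#[CH:3]>>COB(OC)[c:6]1[c:7](C)[n:5][o:2][cH:3]1`, namely C7-C6 and O2-C3, and the drawing asks for none to be broken outright.

As drawn, from left to right, this step is a 1,3-dipolar cycloaddition of a nitrile oxide to an alkyne.

In the species on the left, C7 carries a methyl group and is triply bonded to N5, which bears a positive formal charge and holds O2, the atom with the negative formal charge. In the other reactant, C6 and C3 share a triple bond; C6 carries the boron atom with its two methoxy groups, and C3 carries a hydrogen. The new bonds therefore tie C7 to the boron-bearing carbon and O2 to the carbon with the hydrogen. The ring in the drawn product has five members, and the methyl group and the boron group stand on neighbouring ring carbons. The triple bonds C7-N5 and C6-C3 of the reactants appear there as bonds of the ring, and so does N5-O2.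

The drawing says nothing on what the step costs, where its transition state stands, or how far the bonds have changed there. These open matters are taken in turn along the path, from the reactant end to the product end.

Two conventions apply throughout. Unless something else is named, barriers are counted from the complex of the two partners and given in electronic energy, in the gas phase, at B3LYP-D3(BJ)/def2-SVP. By bond order is meant the Wiberg bond order in the IAO basis. On the form of the profile, the path has a single stage.

How high is the climb from the complex to the transition state? The climb comes out as a barrier of 17.0 kcal/mol in electronic energy above the complex of the two partners at B3LYP-D3(BJ)/def2-SVP in the gas phase, with a barrier of 18.7 kcal/mol in electronic energy above the complex of the two partners at ωB97M-V/def2-TZVP//B3LYP-D3(BJ)/def2-SVP in the gas phase beside it.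

Where does the transition state lie? In the calculation, the transition state lies at 29% of the stretch of the path in which the bonds change.

How far have the bond changes come there? Judged by how far the bond changes have come at the transition state, 21% on average (under 40% early, over 60% late), the transition state is early; the per cent of the stretch says where it lies on the way, which is another measure.

The atoms to watch from here on are C7 and C6, and O2 and C3. At 52% of the stretch of the path in which the bonds change, the electronic energy at B3LYP-D3(BJ)/def2-SVP in the gas phase is 7.8 kcal/mol above the complex of the two partners, with C7-C6 at 1.98 Å (bond order 0.58), O2-C3 at 1.97 Å (0.53).

The same four atoms, C7, C6, O2 and C3, are the ones to read at the next point: at 96% of that stretch the energy is -54.6 kcal/mol, with C7-C6 at 1.51 Å (bond order 1.12), O2-C3 at 1.46 Å (1.06).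

The path goes on beyond the point at 96% of that stretch: the energy there is still 14.8 kcal/mol above the minimum at the product end of the path.

For the step as a whole, the calculation gives a reaction energy that comes to -69.4 kcal/mol in electronic energy between the minima at the two ends of the path at B3LYP-D3(BJ)/def2-SVP in the gas phase.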